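How does the step `FC(F)(F)[C:4]1=[C:3](F)[C:9](=[O:6])[C:7](=[O:10])[O:5]1>>[O+:10]#[C-:7].FC(F)(F)[C:4](=[O:5])[C:3](F)=[C:9]=[O:6]` run, and how high is its barrier?

Begin with the bonds that have to go. O5-C7 breaks and C7-C9 breaks. Those are the two bonds lost outright, and no bond forms between atoms that were apart in the reactant. Every other change happens between atoms that stay joined.

Now take the reactant as drawn, `FC(F)(F)[C:4]1=[C:3](F)[C:9](=[O:6])[C:7](=[O:10])[O:5]1`. It is a five-membered ring of C4, C3, C9, C7 and O5. C4 carries the trifluoromethyl group and is joined to the ring oxygen O5. C3 carries the fluorine, and C3 and C4 share the ring's carbon-carbon double bond. C9 bears the carbonyl oxygen O6, and C7 bears the carbonyl oxygen O10. C7 sits between C9 and O5, so both breaking bonds meet at this one carbon.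

Cut them and C7 leaves the ring with O10 as its sole partner. That piece is carbon monoxide, `[O+:10]#[C-:7]`, and C7-O10 is now drawn as a triple bond.

What remains is an open chain, `FC(F)(F)[C:4](=[O:5])[C:3](F)=[C:9]=[O:6]`. With C7 gone, O5-C4 rises to a double bond, which gives a ketone carbonyl next to the trifluoromethyl group. At the other end of the chain, C9-C3 rises to a double bond, and C3, C9 and O6 make up a ketene unit. C3-C4 drops to a single bond.

The electron pairs can be followed around the ring as drawn. The pair of O5-C7 ends in O5-C4, the double-bond pair of C3-C4 ends in C9-C3, and the pair of C7-C9 ends on C7 as a lone pair of the diatomic product. All these changes belong to the same step, through one saddle point, and the height of that saddle point is the remaining question.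

Each number in a solvent rests on single points at the gas-phase geometries, in electronic energy at B3LYP-D3(BJ)/def2-SVP, and is set against the gas phase; the barrier is counted from the minimum at the reactant end of the path; up to 0.5 kcal/mol counts as about the same. The calculation gives this step a barrier of 28.5 kcal/mol in the gas phase. In acetonitrile the conductor-like model raises the barrier by 1.6 kcal/mol and SMD raises it by 3.1 kcal/mol. In toluene the conductor-like model raises the barrier by 0.9 kcal/mol and SMD raises it by 2.0 kcal/mol. Of the two solvents in the conductor-like model, acetonitrile gives the higher barrier, by 0.7 kcal/mol. The charges are IAO charges. As drawn, the labelled atoms are the ring atoms C4, C3, C9, C7 and O5 with the oxygens O6 and O10; at them O5-C7 and C7-C9 break, O5-C4 and C9-C3 rise to double bonds, C3-C4 drops to a single bond, and C7-O10 becomes the triple bond of carbon monoxide. The labelled atoms bear 0.18 e less charge, whatever its sign, at the transition state than at the reactant end of the path. In every 100 steps computed alike whose labelled atoms bear over 0.10 e less charge, signs aside, at the transition state, acetonitrile in the conductor-like model lowers the barrier in 31, raises it in 34 and leaves it about the same in 35: this step belongs to the 34 with the higher barrier; in SMD acetonitrile raises this step's barrier.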